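`CC(C)C[C:9]#[N+:2][S-:7].CS[CH:1]=[CH2:6]>>CS[C@H:1]1[C:9](CC(C)C)=[N:2][S:7][CH2:6]1`

`Fc1ccccc1[C:9]#[N+:2][S-:7].CS[CH:1]=[CH2:6]>>CS[C@@H:1]1[C:9](c2ccccc2F)=[N:2][S:7][CH2:6]1`

Each of the two reactions drawn here, read from left to right, is a 1,3-dipolar cycloaddition of a nitrile sulfide to an alkene.

The single change between the two structures is the group on C9: the isobutyl member has an isobutyl group there, bound through its methylene carbon, and the 2-fluorophenyl member has a phenyl ring bound through one ring carbon, with fluorine on the adjacent ring carbon. C9 is itself a reacting atom, and the changed group sits directly on it. In the nitrile sulfide, C9 is triply bonded to N2, which bears a formal positive charge, and N2 is bonded to S7, which bears a formal negative charge. The alkene partner is methyl vinyl sulfide, in which C1 carries the methylthio group and is doubly bonded to the methylene end, C6. In both members two bonds form: C9-C1 joins carbon to carbon, and S7-C6 joins the sulfur end of the nitrile sulfide to the methylene end. No bond breaks as drawn. C1-C6 drops to a single bond, and C9-N2 is drawn double in the product. Each product is a five-membered ring running through C9, N2, S7, C6 and C1, with a stereocentre at C1, which keeps the methylthio group.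

The geometries come from the gas phase for both media; at 1.0 kcal/mol or less a gap counts as too close to call; all barriers here are electronic energies from one level, B3LYP-D3(BJ)/def2-SVP; the zero of both barriers is the separated molecules.

In the gas phase the barrier is 4.8 kcal/mol for the isobutyl member and 6.1 kcal/mol for the 2-fluorophenyl member; the gap is 1.3 kcal/mol, and the lower barrier is the isobutyl member's.

The barriers in a conductor-like polarizable continuum model of toluene are 7.0 kcal/mol for the isobutyl member and 8.0 kcal/mol for the 2-fluorophenyl member: 1.0 kcal/mol apart, and so too close to call.

With the change of medium the isobutyl member's barrier moves by +2.2 kcal/mol and the 2-fluorophenyl member's by +1.9 kcal/mol; the 2-fluorophenyl member's barrier less the isobutyl member's makes a gap of +1.3 kcal/mol before the change and of +1.0 kcal/mol after, a move of 0.3 kcal/mol.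

Among 522 counted pairs that 364 reactions of the class form, the median size of a barrier's move is 1.5 kcal/mol, that of a gap's move 0.3 kcal/mol; 0.6 kcal/mol or less holds for eight of ten gaps; counted over the 284 pairs whose gap is called in the gas phase: the same order in the conductor-like model of toluene in 258, the other order in none, too close to call in 26; this pair is one of those counted.

Where a further pair of the class comes in, the gap in the gas phase carries over to the conductor-like model of toluene as it is, within 0.6 kcal/mol in eight cases of ten; the barriers themselves move at least twice as far: 1.5 kcal/mol in the median against 0.3 kcal/mol; these numbers leave aside how near the continuum model comes to the truth.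

For this pair the gap's move is 0.3 kcal/mol: within the 0.6 kcal/mol of eight in ten; the pair's order, called in the gas phase, comes too close to call in the conductor-like model of toluene.

How often such an estimate holds was counted on some computed cases of the class; for further cases it may hold less often.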